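Note to self on this pair, a hydrogen shift along a triene chain. Read the drawings first. The tert-butyl member, `[CH2:2]=[CH:8]/[CH:9]=[CH:4]\[CH:7]=[CH:3]/[CH2:11]C(C)(C)C`, has its tert-butyl group on C11. The 4-fluorophenyl member, `[CH2:2]=[CH:8]/[CH:9]=[CH:4]\[CH:7]=[CH:3]/[CH2:11]c1ccc(F)cc1`, has a 4-fluorophenyl group on that same carbon. C11 is the saturated end of the chain and carries H11, and that is the only place where the two molecules differ. The change therefore sits directly on a reacting atom, one that loses a bond. At the other end of the chain is the methylene carbon C2. The H11-C11 bond breaks and the H11-C2 bond forms. C11-C3, C7-C4 and C9-C8 rise to double bonds, while C3-C7, C4-C9 and C8-C2 drop to single bonds.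

From these structures the forecaster reasoned that the 4-fluorophenyl ring should conjugate with the p orbital developing on C11. It reasoned that this should stabilize the transition state and the product relative to the reactant, where the ring would be conjugated with nothing. The forecaster expected the tert-butyl group to offer no such conjugation. It thought the tert-butyl group would be pressed against the curled-back end of the chain in the helical transition state and would raise the energy there. The forecaster concluded that the 4-fluorophenyl member should have the lower barrier by a clear margin.

Unless something else is named, an energy here is an electronic energy at ωB97M-V/def2-TZVP on geometries from B3LYP-D3(BJ)/def2-SVP in the gas phase, and a barrier is counted from the reactant at its lowest located minimum. The blind forecast that the 4-fluorophenyl member would have the lower barrier holds: the barrier in electronic energy above the reactant at its lowest located minimum at ωB97M-V/def2-TZVP//B3LYP-D3(BJ)/def2-SVP in the gas phase for the 4-fluorophenyl member, 25.2 kcal/mol, is lower than that for the tert-butyl member, 27.5 kcal/mol. On the size of the gap, the blind forecast of 4.0 kcal/mol for the gap by which the 4-fluorophenyl member would lie below the other, both barriers taken in electronic energy above the reactant at its lowest located minimum at ωB97M-V/def2-TZVP//B3LYP-D3(BJ)/def2-SVP in the gas phase, came out 1.7 kcal/mol too large, which counts as a hit. In the calculation, the barrier in electronic energy above the reactant at its lowest located minimum at ωB97M-V/def2-TZVP//B3LYP-D3(BJ)/def2-SVP in the gas phase of the tert-butyl member lies 2.3 kcal/mol above that of the 4-fluorophenyl member.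

Now the transition states. The charges are IAO charges and the bond orders are of Wiberg's kind, in the IAO basis, at B3LYP-D3(BJ)/def2-SVP. The varied group stands on C11. The bonds to ask about are H11-C11 and then H11-C2. Start with the tert-butyl member: at the transition state of the tert-butyl member, H11-C11 and H11-C2 are about equally far along. Turning to the other chain, H11-C11 and H11-C2 are about equally far along at the transition state of the 4-fluorophenyl member. As for the position along the path, the transition state is central in both members. Setting the two saddle points side by side, the two members are about the same in the share of its change in bond order that H11-C2 has made, the share of its change in bond order that H11-C11 has made, the charge on H11, the charge on C11 and the charge on C2, all at the transition state.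

Then where the step ends: the reaction energy in electronic energy between the separate, relaxed molecules of the two sides at ωB97M-V/def2-TZVP//B3LYP-D3(BJ)/def2-SVP in the gas phase for the 4-fluorophenyl member, -4.7 kcal/mol, is lower than that for the tert-butyl member, -1.9 kcal/mol. To close, a second pair of barriers to keep beside the first: the barrier in electronic energy above the reactant at its lowest located minimum at B3LYP-D3(BJ)/def2-SVP in the gas phase for the 4-fluorophenyl member, 18.2 kcal/mol, is lower than that for the tert-butyl member, 21.4 kcal/mol.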